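Which bonds have to be made and broken in `CC(C)[C:1](=O)[O:7]/[CH:6]=[N:4]/C>>CC(C)[C:1](=O)[N:4](C)[CH:6]=[O:7]`? N4-C1 forms as a new bond between the nitrogen and the carbonyl carbon. O7-C1 breaks, and O7 stays on C6 alone.

As drawn, from left to right, this step is a Mumm rearrangement.

What is the molecule on the left? It is `C/[N:4]=[CH:6]/[O:7][C:1](=O)C(C)C`, an open chain in which O7 bridges the carbonyl carbon C1 and the carbon C6, and C6 carries a double bond to N4.

What is the molecule on the right? It is `CC(C)[C:1](=O)[N:4](C)[CH:6]=[O:7]`, an imide, in which N4 is bound to two carbonyl carbons, C1 and C6.

What becomes of the two bonds at C6? C6-N4 drops to a single bond, and C6-O7 rises to a double bond, the new carbonyl group of the formyl end.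

What sits at the reacting atoms? An isopropyl group stands on C1, a methyl group on N4 and a hydrogen on C6.

The geometries, the harmonic frequencies and the energies all come from one level, B3LYP-D3(BJ)/def2-SVP in the gas phase; the class is one in which one molecule becomes another; both reaction energies are differences between the reactant and the product, each at its lowest located minimum, product side less reactant side; 298.15 K, every species an ideal gas at 1 atm. A correction of +2.1 kcal/mol leads from this step's reaction energy of -21.2 kcal/mol in electronic energy to -19.1 kcal/mol in free energy. The entropy term alone comes to +1.2 kcal/mol: as many molecules leave as entered, and what changes is mostly vibration; beside the entropy term stands +0.9 kcal/mol of zero-point energy and thermal enthalpy. Leaving the class aside and counting all 14,077 computed steps in which one molecule becomes another, none larger than 26 non-hydrogen atoms, the correction has a median of 0.0 kcal/mol, and four in five lie between -1.7 kcal/mol and +2.8 kcal/mol; for a step whose class is not counted, that gives: the electronic reaction energy as it stands, margin 2.8 kcal/mol. Within the class, over 147 counted steps, the correction has its median at +1.7 kcal/mol; +1.0 kcal/mol to +2.3 kcal/mol holds four of five; this step lies inside that range. To estimate the reaction energy in free energy of a further step of this class, add 1.7 kcal/mol to its electronic reaction energy and allow 0.7 kcal/mol (how far that range reaches from its median); the two margins come from how far the corrections scatter; the error of the level itself is in neither. Worked on this step, the rule by the count of molecules keeps -21.2 kcal/mol; computed: -19.1 kcal/mol; 2.1 kcal/mol apart, inside the count's margin of 2.8 kcal/mol. With the class known, -21.2 kcal/mol plus 1.7 kcal/mol comes to -19.5 kcal/mol, which leaves 0.4 kcal/mol to the computed -19.1 kcal/mol, inside the class's margin of 0.7 kcal/mol; of the two the class's rule lands nearer.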